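`C=[C:6](OC(C)=[C:13]=[O:5])[CH2:2][OH:9]>>[O:9]=[CH2:2].C=[C:6]1OC(C)=[C:13]1[OH:5]` is the first reaction of this case, and `O=[C:14]1[NH:3][CH:11](O)[CH2:7]1>>[H]/[N:3]=[CH:11]/O.O=[C:14]=[CH2:7]` is the second reaction. Do the barriers of the two, that of a hydroxymethyl-bearing ketene which closes to a four-membered ring while it releases formaldehyde and that of a hydroxy-substituted lactam which splits into ketene and an imidic acid, lie close to each other, in electronic energy and in free energy alike?

The first reaction starts from `C=[C:6](OC(C)=[C:13]=[O:5])[CH2:2][OH:9]`, an open chain built around an ether oxygen that joins two unsaturated carbons. On one side of that oxygen stands C6, which carries a terminal methylene group through a double bond and, through a single bond, the hydroxymethyl group made of C2, O9 and H9. On the other side stands a carbon that bears a methyl group and is doubly bonded to C13, the central carbon of a ketene group whose oxygen is O5. Two bonds form and two break. C6-C13 forms and closes the ring, and O5-H9 forms, which turns the ketene oxygen into a hydroxyl group. C2-C6 breaks and sets the hydroxymethyl carbon free, and O9-H9 breaks. Along with these changes C2-O9 rises to a double bond, and C13-O5 drops to a single bond. The products are formaldehyde, `[O:9]=[CH2:2]`, and `C=[C:6]1OC(C)=[C:13]1[OH:5]`. The latter is a four-membered ring of C6, the ether oxygen, the methyl-bearing carbon and C13; it keeps the methylene group outside the ring and has a hydroxyl group on C13 that the starting chain did not have. At the saddle point the reacting atoms C6, C13, O5, H9, O9 and C2 form a ring of six atoms.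

The second reaction starts from `O=[C:14]1[NH:3][CH:11](O)[CH2:7]1`, a four-membered lactam. Its ring runs from the carbonyl carbon C14 to N3, which bears a hydrogen, on to C11, which bears a hydroxyl group and a hydrogen, and then to the methylene carbon C7, which is joined to C14 again. Two ring bonds that share no atom are given up: C11-C7 breaks and N3-C14 breaks. The two ring bonds that remain change their order. C7-C14 rises to a double bond, which gives ketene, `O=[C:14]=[CH2:7]`. C11-N3 rises to a double bond, which gives the imidic acid `[H]/[N:3]=[CH:11]/O`, with its hydroxyl group still on C11. The hydrogen on N3 and the one of the hydroxyl group stay on the atoms that held them at the start. The reacting atoms C14, N3, C11 and C7 form a ring of four atoms at the saddle point.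

Read side by side, the drawings show a kind of mirror. A ketene group is used up in the first reaction and is created in the second reaction. A four-membered ring is made in the one and taken apart in the other. Each reaction ends with two fragments, and in each a new double bond from carbon to a heteroatom appears in one fragment. The differences are many: the first reaction has no nitrogen, the second has no ether oxygen, the substituents differ, and the rings of reacting atoms count six and four. On the count of molecules and the part taken by hydrogen, one or more of the bonds that form or break in the first reaction end at a hydrogen atom, in the second reaction none does; both start from one molecule and end as more than one. The comparison rests on one computed path for each molecule and speaks for these two molecules alone.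

The level is ωB97M-V/def2-TZVP on geometries from B3LYP-D3(BJ)/def2-SVP in the gas phase throughout; each barrier is counted from the minimum at the reactant end of the path. Zero-point and thermal terms come from a frequency calculation at B3LYP-D3(BJ)/def2-SVP, at 298.15 K. From electronic energy to free energy, the first reaction's barrier in kcal/mol reads 57.3 (electronic energy), 54.6 (zero-point energy added), 54.0 (enthalpy), 56.5 (free energy, harmonic, 1 atm), 55.7 (free energy, low modes after Grimme, 1 M). The second reaction's barrier in kcal/mol: electronic energy 58.2; with zero-point energy 55.6; enthalpy 55.8; free energy (harmonic, 1 atm) 55.2; free energy (low modes after Grimme, 1 M) 55.2. From 1 atm to 1 M neither free-energy barrier moves: in each reaction one species becomes one saddle point. What is left of the last step once the standard state is set aside, -0.8 in the first reaction and 0.0 kcal/mol in the second, is the low modes' treatment after Grimme.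

For the formaldehyde-releasing closure and the lactam cleavage set side by side, in electronic energy and in free energy (low modes after Grimme, 1 M) alike the two barriers lie within 1.0 kcal/mol of each other. Each reaction can also be placed among computed reactions of its own type. With H9 passing from O9 to O5, -2.7 kcal/mol is the first reaction's zero-point step; the 445 reactions from one molecule, where a hydrogen goes from oxygen to oxygen, have a median of -3.3, with the first tenth at -4.4 and the last at -1.8 kcal/mol: it lies between the two tenths. In the lactam, where the four ring atoms exchange their bonds among themselves, -2.6 kcal/mol is the second reaction's zero-point step; the 2,894 reactions from one molecule with no hydrogen among the atoms whose bonds form or break, whose changing bonds close a ring of four, have a median of -1.9, with the first tenth at -3.3 and the last at -0.8 kcal/mol: it lies between the two tenths. Across the pair, adding zero-point energy moves the first reaction's barrier by -2.7 and the second's by -2.6 kcal/mol: about the same step in both. Counted off the drawings, the open-chain ketene has eight bonds to hydrogen and the lactam five; above 2,500 cm-1 the first reaction has eight modes in the reactant and seven at the saddle point, the second five and five; in both the first count equals the number of bonds to hydrogen atoms. Within the six-atom ring of the ketene's closure H9 is the atom in transit: O9-H9 breaks and O5-H9 forms. Of the two zero-point steps the modes above 2,500 cm-1 give -5.3 in the first reaction and +0.2 kcal/mol in the second, 5.5 kcal/mol apart, the lower in the first reaction; all other modes together give +2.6 in the first and -2.8 kcal/mol in the second. Set beside other pairs, this pair's two zero-point steps are about the same; in 78 of 100 pairs of this kind the zero-point step is the lower where a hydrogen is among the atoms whose bonds form or break.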